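Start with the drawing, which is all anyone has before computing: `O=C1CC[N+:5](=[CH2:8])[N-:4]1.CO[C:6](C)=[CH2:7]>>CO[C@@:6]1(C)[CH2:8][N:5]2CCC(=O)[N:4]2[CH2:7]1`. On the left, C8 is a methylene carbon doubly bonded to N5, and N5 carries the formal positive charge. N4 carries the formal negative charge and sits next to the carbonyl group of the ring. In the other molecule, C6 bears a methyl group and a methoxy group, while C7 is a bare methylene end. Partner A is `[CH2:8]=[N+:5]1CCC(=O)[N-:4]1`, which bears N4, N5 and C8, and partner B is `[CH2:7]=[C:6](C)OC`, which bears C6 and C7. As drawn, from left to right, this step is a 1,3-dipolar cycloaddition of an azomethine imine to an alkene. Two new bonds have to form, C8-C6 and N4-C7; C8-N5 drops to a single bond, and C6-C7 drops to a single bond. One convention is needed here: charges are IAO charges and bond orders are Wiberg bond orders in the IAO basis, at B3LYP-D3(BJ)/def2-SVP.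

What would one expect from these structures alone? The forecaster reasoned that this pairing would be a mismatch, with C7 as the nucleophilic end of the alkene meeting the nucleophilic nitrogen N4. It expected that pairing to cost donor-acceptor stabilisation and to raise the barrier above that of a well-matched addition of this dipole. The forecaster reasoned that C8-C6 should lag because C6 would become quaternary and its oxygen could stabilise residual positive character. It expected a long contact for C8-C6 and a tighter one for N4-C7, with N4-C7 further along in bond order at the transition state.

Now the saddle point: how long are the two new contacts? The optimised structure has lengths of 2.11 Å for C8-C6 and 2.25 Å for N4-C7 at the transition state. For comparison, the path ends with C8-C6 at 1.54 Å at the product end of the path and N4-C7 at 1.44 Å. The blind forecast of 2.40 Å for C8-C6 at the transition state was 0.29 Å too long. For the nitrogen-carbon contact, the forecast of 2.10 Å for N4-C7 was 0.15 Å too short, which counts as a hit.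

How far has each bond come? The two forming bonds show a C8-C6 bond order of 0.41 and an N4-C7 bond order of 0.32. What of the double bonds being given up? Their values are a C8-N5 bond order of 1.35 and a C6-C7 bond order of 1.47. The blind forecast that N4-C7 would be further along than C8-C6 at the transition state has the numbers leaning against it: they put C8-C6 ahead, though not by enough on every measure for a firm call. Where does the saddle point lie between the two ends? On average the two forming bonds stand at 37% of their change in bond order at the transition state, and the transition state is early. Does the path stop anywhere on the way? The path runs in one stage.

Which partner is placed to give electrons? The gap from the HOMO of partner B to the LUMO of partner A at B3LYP-D3(BJ)/def2-SVP, 4.3 eV, is smaller than the gap from the HOMO of partner A to the LUMO of partner B at B3LYP-D3(BJ)/def2-SVP, 7.0 eV. Counted over each molecule, the saddle point carries a net charge of 0.00 e on partner A at the transition state and a net charge of 0.00 e on partner B at the transition state.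

How high is the barrier? The level is M06-2X/def2-TZVP//B3LYP-D3(BJ)/def2-SVP in the gas phase, the energies are given in electronic energy and a barrier is counted from the complex of the two partners, unless something else is named. The calculation arrives at a barrier of 25.8 kcal/mol at M06-2X/def2-TZVP//B3LYP-D3(BJ)/def2-SVP in the gas phase, in electronic energy, above the complex of the two partners. The blind forecast of 23.0 kcal/mol for the barrier in electronic energy above the complex of the two partners at M06-2X/def2-TZVP//B3LYP-D3(BJ)/def2-SVP in the gas phase was 2.8 kcal/mol too low. How much does that figure depend on the method? Level after level on the same structures (the saddle point and the minima on both sides, from B3LYP-D3(BJ)/def2-SVP), the barrier in electronic energy above the complex of the two partners in the gas phase reads 22.1 kcal/mol at B3LYP-D3(BJ)/def2-SVP, 22.8 kcal/mol at B3LYP/6-31G(d), 19.8 kcal/mol at PBE0-D3(BJ)/def2-SVP, 24.4 kcal/mol at ωB97M-V/def2-TZVP and 25.8 kcal/mol at M06-2X/def2-TZVP.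

What does it cost to bend each partner into shape? The electronic distortion energy of partner B at B3LYP-D3(BJ)/def2-SVP in the gas phase, 18.4 kcal/mol, is larger than that of partner A, 14.9 kcal/mol. Against that cost stands an electronic interaction energy of -19.9 kcal/mol between the two distorted partners at the transition state at B3LYP-D3(BJ)/def2-SVP in the gas phase. Where does the step end? The path closes with a reaction energy of -30.3 kcal/mol at M06-2X/def2-TZVP//B3LYP-D3(BJ)/def2-SVP in the gas phase, in electronic energy, between the minima at the two ends of the path.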